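The ring to watch is the six-membered one in the sultine `CC(=O)c1ccc([C@@H:4]2[CH:6]=[CH:1][CH2:8][O:5][S@@:7]2=O)cc1`. Going round it, C4 is bonded to S7 and C6, C6 is double-bonded to C1, C1 is joined to the methylene carbon C8, C8 to O5, and O5 back to S7. S7 also carries an oxygen outside the ring. C4 holds the only substituent on the ring, a benzene ring with an acetyl group para to the point of attachment.

The step as drawn is `CC(=O)c1ccc([C@@H:4]2[CH:6]=[CH:1][CH2:8][O:5][S@@:7]2=O)cc1>>CC(=O)c1ccc(/[CH:4]=[CH:6]\[CH:1]=[CH2:8])cc1.O=[S:7]=[O:5]`.

The step drawn here, read from left to right, is a retro-hetero-Diels-Alder loss of sulfur dioxide from a sultine to a diene.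

Reading the two sides against each other, two bonds break: C4-S7 and C8-O5. The ring comes apart into two molecules. In the drawing, C4-C6 rises to a double bond, C1-C8 rises to a double bond, C6-C1 drops to a single bond, and O5-S7 rises to a double bond. Several questions are open. How far apart are the atoms at the top of the climb? How far has each bond travelled by then? What happens to the charge on the atoms that part? How high is the climb, and where does the step end?

Start with the distances. The sultine has a C4-S7 distance of 1.90 Å at the reactant end of the path and a C8-O5 distance of 1.43 Å. The optimised saddle point has lengths of 2.57 Å for C4-S7 and 1.89 Å for C8-O5 at the transition state. At the transition state the reacting atoms form a ring of six atoms, and its shape is exo.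

Distances alone give no measure of bond breaking, so bond orders come next. Charges are IAO charges and bond orders are Wiberg bond orders in the IAO basis, at B3LYP-D3(BJ)/def2-SVP. For the two breaking bonds, the bond order of C8-O5 at the transition state, 0.46, is larger than that of C4-S7, 0.28. C4-S7 has made 67% of its change in bond order at the transition state, and C8-O5 has made 52% of its change in bond order. On average the two breaking bonds stand at 59% of their change in bond order.

What about the carbon chain that becomes the diene? The calculation finds a bond order of 1.38 for C4-C6, a bond order of 1.35 for C1-C8 and a bond order of 1.47 for C6-C1. On the sulfur side, the structure has a bond order of 1.10 for O5-S7. Placing the whole structure on the path, the transition state is central.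

Now the charges on the atoms that part. C4 starts with a charge of -0.25 e on C4 at the reactant end of the path, and the saddle point has a charge of -0.18 e on C4 at the transition state. O5 starts with a charge of -0.56 e on O5 at the reactant end of the path, and the saddle point has a charge of -0.64 e on O5 at the transition state.

Now for the height of the climb. Barriers are counted from the reactant at its lowest located minimum; unless something else is named they are given in electronic energy, in the gas phase, at B3LYP-D3(BJ)/def2-TZVP//B3LYP-D3(BJ)/def2-SVP. Keeping the structures of the saddle point and of the minima on both sides as B3LYP-D3(BJ)/def2-SVP gave them, the barrier in electronic energy above the reactant at its lowest located minimum in the gas phase is 22.3 kcal/mol at B3LYP-D3(BJ)/def2-SVP, 23.4 kcal/mol at B3LYP/6-31G(d), 32.6 kcal/mol at M06-2X/6-311+G(d,p), 33.8 kcal/mol at M06-2X/6-31G(d) and 19.4 kcal/mol at B3LYP-D3(BJ)/def2-TZVP.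

What does a surrounding solvent do? Going from the gas phase to the SMD (solvation model based on density) continuum model of acetonitrile at B3LYP-D3(BJ)/def2-SVP, in electronic energy, moves the barrier, counted from the reactant at its lowest located minimum, by 0.1 kcal/mol, which counts as about the same.

Where does the step end? With the diene and sulfur dioxide apart, the calculation arrives at a reaction energy of 3.0 kcal/mol in electronic energy between the separate, relaxed molecules of the two sides at B3LYP-D3(BJ)/def2-TZVP//B3LYP-D3(BJ)/def2-SVP in the gas phase.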